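`CC(=O)[C:1]#[N+:6][O-:7].C[C:4](C)=[S:9]`

What is the barrier of this step, given that one saddle point can be quoted as several different numbers, all correct?

The bonds change in a ring of five atoms, C1, N6, O7, C4 and S9, in the reaction `CC(=O)[C:1]#[N+:6][O-:7].C[C:4](C)=[S:9]>>CC(=O)[C:1]1=[N:6][O:7][C:4](C)(C)[S:9]1`. As drawn, from left to right, this step is a 1,3-dipolar cycloaddition of a nitrile oxide to a thiocarbonyl group. Read from left to right, the left molecule brings the chain C1, N6, O7, with the acetyl group on C1, and the right molecule brings C4 and S9, with two methyl groups on C4. Two bonds form, C1-S9 and O7-C4. S9-C4 drops to a single bond, and C1-N6 drops from a triple to a double bond. The formal charges on N6 and O7 are gone in the product. How high does the saddle point stand over the starting molecules? What happens to that height as one kind of energy gives way to the next? And which minimum serves as the zero of the count?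

What follows is electronic energy at ωB97M-V/def2-TZVP on geometries from B3LYP-D3(BJ)/def2-SVP in the gas phase wherever nothing else is named, with each barrier counted from the separated molecules. The calculation gives the step a 3.5 kcal/mol barrier in electronic energy above the separated molecules at ωB97M-V/def2-TZVP//B3LYP-D3(BJ)/def2-SVP in the gas phase. Vibrations enter next, and zero-point energy brings a 4.3 kcal/mol barrier in electronic energy with zero-point energy above the separated molecules at ωB97M-V/def2-TZVP//B3LYP-D3(BJ)/def2-SVP in the gas phase. The enthalpy of activation is the heat taken up at constant pressure in going from the starting point to the transition state, with thermal motion counted in. Here the step shows a 3.8 kcal/mol barrier in enthalpy above the separated molecules at ωB97M-V/def2-TZVP//B3LYP-D3(BJ)/def2-SVP in the gas phase. Free energy then brings a 16.6 kcal/mol barrier in free energy (harmonic, 1 atm) above the separated molecules at ωB97M-V/def2-TZVP//B3LYP-D3(BJ)/def2-SVP in the gas phase. Going from electronic energy to free energy (harmonic, 1 atm) at B3LYP-D3(BJ)/def2-SVP in the gas phase raises the barrier, counted from the separated molecules, by 13.1 kcal/mol. Treated after Grimme, the low modes give a 17.1 kcal/mol barrier in free energy (low modes after Grimme, 1 atm) above the separated molecules at ωB97M-V/def2-TZVP//B3LYP-D3(BJ)/def2-SVP in the gas phase. A molar standard state gives a 14.7 kcal/mol barrier in free energy (harmonic, 1 M) above the separated molecules at ωB97M-V/def2-TZVP//B3LYP-D3(BJ)/def2-SVP in the gas phase. With the low modes after Grimme, that standard state gives a 15.2 kcal/mol barrier in free energy (low modes after Grimme, 1 M) above the separated molecules at ωB97M-V/def2-TZVP//B3LYP-D3(BJ)/def2-SVP in the gas phase.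

So far every number has started from the separated molecules. The two molecules can also meet in a complex on the way to the saddle point, a minimum at the reactant end of the path and a starting point of its own. Counted from that complex, the step has a 9.8 kcal/mol barrier in electronic energy above the complex of the two partners at ωB97M-V/def2-TZVP//B3LYP-D3(BJ)/def2-SVP in the gas phase. In free energy the same zero yields a 12.5 kcal/mol barrier in free energy (harmonic, 1 atm) above the complex of the two partners at ωB97M-V/def2-TZVP//B3LYP-D3(BJ)/def2-SVP in the gas phase. How far apart do the two zeros lie? Counted from the complex of the two partners the barrier in electronic energy at B3LYP-D3(BJ)/def2-SVP in the gas phase is 8.4 kcal/mol higher than counted from the separated molecules. Keep basis-set superposition in mind: with a double-zeta basis, partners that sit close use each other's basis functions, so the complex and the saddle point both come out a few kcal/mol too low relative to the separated molecules.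

What remains is where the step leads: the product `CC(=O)C1=NOC(C)(C)S1`. The step has a reaction energy in electronic energy between the minima at the two ends of the path at ωB97M-V/def2-TZVP//B3LYP-D3(BJ)/def2-SVP in the gas phase that comes to -39.7 kcal/mol. The path has a reaction energy in electronic energy between the minima at the two ends of the path at B3LYP-D3(BJ)/def2-SVP in the gas phase that comes to -30.4 kcal/mol.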